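A: In `CC(C)[C:3]#[N+:9][N-:6]/[C:5](C)=[N:4]/c1ccccc1>>CC(C)[c:3]1[n:4](-c2ccccc2)[c:5](C)[n:6][n:9]1`, C3-N4 has to form, and no bond has to break outright. The step drawn here, read from left to right, is a ring closure of an N-imidoyl nitrile imine to a 4H-1,2,4-triazole.

B: What sits on the atoms involved?

A: C3 carries the isopropyl group and is triple-bonded to N9, which bears the formal positive charge. N6 bears the formal negative charge. N4 carries the phenyl group and is double-bonded to C5, which also carries the methyl group.

B: And what does the product look like?

A: It holds a five-membered ring. Written with localised bonds, that ring has C3-N9 as a double bond, C5-N4 as a single bond and N6-C5 as a double bond.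

B: That leaves the open questions. How long is the new bond at the saddle point, and do the other bonds shift while it forms?

A: The optimised structure has a C3-N4 distance of 2.51 Å at the transition state, and the ring ends with a C3-N4 distance of 1.39 Å at the product end of the path.

B: Which measure do you take for the bonding there?

A: By bond order is meant the Wiberg bond order in the IAO basis, by charge the IAO charge.

B: By that measure, how far has C3-N4 come?

A: C3-N4 has made 9% of its change in bond order at the transition state. The saddle point has C3-N4 with a bond order of 0.16, C3-N9 with a bond order of 2.30 and C5-N4 with a bond order of 1.64. Beside these stands N6-C5 with a bond order of 1.20.

B: What happens to the charges at the two ends of the new bond on the way there?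

A: The reactant has C3 with a charge of 0.08 e at the reactant end of the path, and the saddle point has C3 with a charge of 0.14 e at the transition state. At the other end, the calculation has N4 with a charge of -0.37 e at the reactant end of the path and N4 with a charge of -0.36 e at the transition state.

B: Where does that place the saddle point between reactant and product?

A: This is an early transition state, and along the path the bonds change in one stage.

B: How high is the barrier, and what does a change of functional do to it?

A: The level is B3LYP-D3(BJ)/def2-SVP in the gas phase, the energies are given in electronic energy and a barrier is counted from the minimum at the reactant end of the path, unless something else is named. Across the functionals, the barrier in electronic energy above the minimum at the reactant end of the path in the gas phase, always with the saddle point and the minima on both sides as optimised at B3LYP-D3(BJ)/def2-SVP, comes to 3.8 kcal/mol at B3LYP-D3(BJ)/def2-SVP, 2.7 kcal/mol at B3LYP-D3(BJ)/6-31G(d), 4.0 kcal/mol at M06-2X/6-31G(d) and 3.5 kcal/mol at ωB97X-D/def2-TZVP.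

B: And with a continuum around the molecule?

A: Going from the gas phase to the SMD (solvation model based on density) continuum model of acetonitrile at B3LYP-D3(BJ)/def2-SVP, in electronic energy, moves the barrier, counted from the minimum at the reactant end of the path, by 0.9 kcal/mol: the two values count as about the same.

B: Where does the step end?

A: It ends at a reaction energy of -51.2 kcal/mol between the minima at the two ends of the path, in electronic energy at B3LYP-D3(BJ)/def2-SVP in the gas phase.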